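`C[C@@H:4]1[C:5](=O)[CH:2]=[C:8]1c1c(F)c(F)c(F)c(F)c1F>>C/[CH:4]=[C:8](/c1c(F)c(F)c(F)c(F)c1F)[CH:2]=[C:5]=O`

`C[C@@H:4]1[C:5](=O)[CH:2]=[C:8]1c1ccncc1>>C/[CH:4]=[C:8](/c1ccncc1)[CH:2]=[C:5]=O`

The two reactions drawn here belong to one class: read from left to right, each is an electrocyclic ring opening of a cyclobutenone to a vinylketene.

The two structures differ in one group, the ring attached to C8: the pentafluorophenyl member has a benzene ring there with fluorine on all five remaining positions, and the 4-pyridyl member has a pyridine ring bonded through the carbon opposite its nitrogen. Each reactant is a cyclobutenone, a four-membered carbon ring with a ketone carbonyl in it. Going round the ring, the atoms are C4, C5, C2 and C8: C4 is a stereocentre carrying a methyl group and a hydrogen, C5 is the carbonyl carbon, C2 carries a hydrogen, and C2 and C8 share the ring double bond. In both reactions C5-C4 breaks, and the ring opens between the carbonyl carbon and the methyl-bearing carbon. C8-C4 rises to a double bond, C2-C8 drops to a single bond, and C5-C2 rises to a double bond. The changed group sits on C8, the atom next to C4, which is one end of the breaking bond; C8 is itself no end of that bond. Each product is an open-chain vinylketene: the ketene unit spans C2, C5 and the oxygen, and C4 keeps its methyl group.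

The energies in both media rest on the geometries optimised in the gas phase; the numbers compared are electronic energies at B3LYP-D3(BJ)/def2-SVP; at 1.0 kcal/mol or less a gap counts as too close to call; a barrier means, for both members, the height above the reactant at its lowest located minimum. The barriers in the gas phase are 30.7 kcal/mol for the pentafluorophenyl member and 28.4 kcal/mol for the 4-pyridyl member: the 4-pyridyl member has the lower one, by 2.3 kcal/mol. For the pentafluorophenyl member the barrier in a conductor-like polarizable continuum model of acetonitrile is 32.5 kcal/mol, for the 4-pyridyl member it is 30.4 kcal/mol: the two lie 2.1 kcal/mol apart, and the 4-pyridyl member has the lower barrier. Set against the gas phase, the conductor-like model of acetonitrile moves the pentafluorophenyl member's barrier by +1.8 kcal/mol and the 4-pyridyl member's by +2.0 kcal/mol; the gap, the 4-pyridyl member's barrier less the pentafluorophenyl member's, goes from -2.3 kcal/mol to -2.1 kcal/mol: a move of 0.2 kcal/mol. With 350 pairs of 307 reactions of this class counted, the same change of medium moves a barrier by 1.4 kcal/mol in the median and a pair's gap by 0.4 kcal/mol, sizes without sign; eight of ten gaps move by 0.7 kcal/mol or less; 237 of the pairs have a gap that is called in the gas phase: in the conductor-like model of acetonitrile the order is kept in 213 of these, turned round in none and too close to call in 24; this pair is among those counted. With a further pair of the class in view, carry the gap over from the gas phase to the conductor-like model of acetonitrile unchanged and allow 0.7 kcal/mol, which covers eight cases of ten; against a gap's 0.4 kcal/mol, a barrier's own median move is 1.4 kcal/mol: twice as much or more; none of these numbers says how accurate the continuum model is. Here the gap moves by 0.2 kcal/mol and so lies within the 0.7 kcal/mol that eight of ten keep; and the order stands: the lower barrier is the 4-pyridyl member's in the gas phase and in the conductor-like model of acetonitrile.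

How often such an estimate holds was counted on some computed cases of the class; for further cases it may hold less often.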